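`CC[C:3](=[O:2])/[CH:1]=[C:5](/C)[O:8][C:4](=O)c1ccccn1>>CC/[C:3]([O:2][C:4](=O)c1ccccn1)=[CH:1]/[C:5](C)=[O:8]`

`CC[C:3](=[O:2])/[CH:1]=[C:5](/C)[O:8][C:4](=O)C(F)(F)F>>CC/[C:3]([O:2][C:4](=O)C(F)(F)F)=[CH:1]/[C:5](C)=[O:8]`

Each of the two reactions drawn here, read from left to right, is a 1,5-shift of an acyl group between the two oxygens of an enol ester of a 1,3-dicarbonyl compound.

The single change between the two structures is the group on C4: a 2-pyridyl group in the 2-pyridyl member, a trifluoromethyl group in the trifluoromethyl member. The 2-pyridyl group is a six-membered ring of five carbons and one nitrogen, joined to C4 through the ring carbon next to that nitrogen. The trifluoromethyl group is a carbon bearing three fluorine atoms. In both members C4 is the acyl carbon and also carries a carbonyl oxygen. C4 gains one bond and loses another in the reaction, and the changed group stands directly on this reacting atom.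

The rest of each reactant is identical. An ethyl group stands on C3, which carries the ketone oxygen O2. C3 is bonded to C1, a carbon with one hydrogen, and C1 is double-bonded to C5. C5 carries a methyl group and the ester oxygen O8, and O8 is bonded to C4. Each reactant is an enol ester that also holds a ketone.

In both reactions O2-C4 forms and O8-C4 breaks. In the same step C3-C1 rises to a double bond, C5-O8 rises to a double bond, O2-C3 drops to a single bond and C1-C5 drops to a single bond. The products are isomers of the reactants and are again enol esters: O2 now carries the acyl group and stands on C3, which keeps the ethyl group, while C5 with its methyl group is a ketone carbon with O8 as its carbonyl oxygen.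

Two barriers that lie 1.0 kcal/mol or less apart count as too close to call; every barrier below is computed at B3LYP-D3(BJ)/def2-SVP in the gas phase; each structure is optimised at B3LYP-D3(BJ)/def2-SVP, and the harmonic frequencies are computed on it at the same level; both members' barriers are counted from the reactant at its lowest located minimum; for the free energies every molecule counts as an ideal gas at 1 atm and 298.15 K.

The 2-pyridyl member comes to a barrier of 13.9 kcal/mol in electronic energy, the trifluoromethyl member to one of 8.7 kcal/mol, a gap of 5.2 kcal/mol with the trifluoromethyl member as the lower.

For the 2-pyridyl member the barrier in free energy is 13.9 kcal/mol, for the trifluoromethyl member it is 9.2 kcal/mol, a gap of 4.7 kcal/mol with the trifluoromethyl member as the lower.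

The change from electronic energy to free energy moves the 2-pyridyl member's barrier by 0.0 kcal/mol and the trifluoromethyl member's by +0.5 kcal/mol; the trifluoromethyl member's barrier less the 2-pyridyl member's makes a gap of -5.2 kcal/mol before the change and of -4.7 kcal/mol after, a move of 0.5 kcal/mol.

Among 311 counted pairs that 235 reactions of the class form, the same change of the kind of energy moves a barrier by 0.6 kcal/mol in the median and a pair's gap by 0.4 kcal/mol, sizes without sign; eight of ten gaps move by 0.7 kcal/mol or less; counted over the 175 pairs whose gap is called in electronic energy: the same order in free energy in 148, the other order in none, too close to call in 27; this pair is one of those counted.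

Where a further pair of the class comes in, the gap in free energy is estimated as the gap in electronic energy, plus or minus 0.7 kcal/mol in eight cases of ten; the barriers themselves move somewhat further: 0.6 kcal/mol in the median against 0.4 kcal/mol, less than twice as far; none of these numbers says how accurate the harmonic treatment is.

This pair's gap moves by 0.5 kcal/mol, within the allowance of 0.7 kcal/mol; the order of the two holds, with the trifluoromethyl member the lower in electronic energy as in free energy.

How often such an estimate holds was counted on some computed cases of the class; for further cases it may hold less often.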